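One bond to make and one to break: in `C[C:6]([CH3:4])=[C:1](C)[C:7](c1ccc(C(F)(F)F)cc1)=[O:2]>>C[C:6](=[CH2:4])/[C:1](C)=[C:7](/c1ccc(C(F)(F)F)cc1)[OH:2]` H4-O2 forms and H4-C4 breaks. Read the drawing along the chain. H4 starts on C4, a methyl carbon attached to C6. C6 is double-bonded to C1, C1 is attached to C7, and C7 carries the carbonyl oxygen O2. What happens to the rest of that chain? In the product, C4-C6 rises to a double bond, C1-C7 rises to a double bond, C6-C1 drops to a single bond and C7-O2 drops to a single bond. H4 travels from one end of the chain to the other.

Now the change. This molecule has a 4-(trifluoromethyl)phenyl group on C7; the second member, `C[C:6]([CH3:4])=[C:1](C)[C:7](=[O:2])C(C)C`, has an isopropyl group on that carbon, and everything else is identical. Where does that put the group? C7 neither gains nor loses a neighbouring atom in this step, yet it is bonded directly to O2, the atom that takes up H4. You now have two questions. What does the swap do to the barrier? And what do the two transition states look like, bond by bond?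

Take the barrier. Unless something else is named, an energy here is an electronic energy at ωB97M-V/def2-TZVP on geometries from B3LYP-D3(BJ)/def2-SVP in the gas phase and a barrier is counted from the reactant at its lowest located minimum. On that footing, from the isopropyl member to the 4-(trifluoromethyl)phenyl member the barrier in electronic energy above the reactant at its lowest located minimum at ωB97M-V/def2-TZVP//B3LYP-D3(BJ)/def2-SVP in the gas phase goes up by 2.0 kcal/mol, from 29.6 kcal/mol to 31.6 kcal/mol.

Now the saddle points. By bond order is meant the Wiberg bond order in the IAO basis, at B3LYP-D3(BJ)/def2-SVP. The changed group stands next to O2. The bond to ask about is H4-O2, and then H4-C4. How far has each come in the two members? The two members are about the same in the mean share of their change in bond order that the two forming and breaking bonds have made, the share of its change in bond order that H4-O2 has made, the share of its change in bond order that H4-C4 has made and the synchronicity, all at the transition state. Within each member, which of the two is further along? H4-C4 and H4-O2 are about equally far along at the transition state of the isopropyl member, and at the transition state of the 4-(trifluoromethyl)phenyl member, H4-C4 and H4-O2 are about equally far along. Where on the path does the saddle point stand? The transition state is central in both members.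

Then look at where the step ends, at `C=C(C)/C(C)=C(\O)c1ccc(C(F)(F)F)cc1` and `C=C(C)/C(C)=C(\O)C(C)C`. Here, the reaction energy in electronic energy between the reactant and the product, each at its lowest located minimum at ωB97M-V/def2-TZVP//B3LYP-D3(BJ)/def2-SVP in the gas phase for the isopropyl member, 9.9 kcal/mol, and that for the 4-(trifluoromethyl)phenyl member, 10.1 kcal/mol, are about the same.

Now set beside those barriers another pair from the same geometries: the barrier in electronic energy above the reactant at its lowest located minimum at B3LYP-D3(BJ)/def2-SVP in the gas phase for the isopropyl member, 26.1 kcal/mol, is lower than that for the 4-(trifluoromethyl)phenyl member, 27.7 kcal/mol.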